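`CC(=O)/[CH:6]=[N+:3](/C)[O-:4].COC[C:1]#[CH:2]`

Student: When this nitrone meets the alkyne, how does the ring close, and how high is the climb?

Start with the bonds. C6-C2 forms and O4-C1 forms. Those are the two new bonds, and nothing as drawn has to break. The whole change is `CC(=O)/[CH:6]=[N+:3](/C)[O-:4].COC[C:1]#[CH:2]>>COC[C:1]1=[CH:2][C@@H:6](C(C)=O)[N:3](C)[O:4]1`. The three-atom partner is `CC(=O)/[CH:6]=[N+:3](/C)[O-:4]`. In it C6 bears the acetyl group, N3 bears a methyl group and a formal positive charge, and O4 bears the formal negative charge. The other partner is `COC[C:1]#[CH:2]`. Here C1 is the alkyne carbon joined to the methoxymethyl group, and C2 is the terminal carbon with its hydrogen. In the product `COC[C:1]1=[CH:2][C@@H:6](C(C)=O)[N:3](C)[O:4]1` the atoms C1, C2, C6, N3 and O4 make up a ring, and both formal charges are gone.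

The drawn structures tell you two further things. C6-N3 drops to a single bond. C2-C1 drops to a double bond. At the transition state the reacting atoms form a ring of five atoms, with the acetyl carbonyl group and the reacting C6-N3 double bond in the arrangement called s-trans.

That leaves the questions which the drawings cannot settle. Does the ring close in one go, or is there a stop on the way? Where on the path does the transition state lie? How high is it? How far along is each of the two new bonds at a given place?

Two conventions come in now. For the energies, unless something else is named, an energy here is an electronic energy at B3LYP-D3(BJ)/def2-SVP in the gas phase, and a barrier is counted from the complex of the two partners. For the bonds, bond orders are Wiberg bond orders in the IAO basis.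

On the course of the path, the path runs in one stage.

Now walk along it from the reactant end, and keep your eye on the two gaps, from C6 to C2 and from O4 to C1. On the way up, at 26% of the stretch of the path in which the bonds change the electronic energy at B3LYP-D3(BJ)/def2-SVP in the gas phase is 11.8 kcal/mol above the complex of the two partners, with C6-C2 at 2.33 Å (bond order 0.19), O4-C1 at 2.25 Å (0.18).

Where is the top? In the calculation the transition state comes at 40% of the stretch of the path in which the bonds change. Also, judged by how far the bond changes have come, the transition state is early.

You asked about the height. The saddle point stands for a barrier of 13.7 kcal/mol in electronic energy above the complex of the two partners at B3LYP-D3(BJ)/def2-SVP in the gas phase. A second energy on the same geometry yields a barrier of 15.7 kcal/mol in electronic energy above the complex of the two partners at ωB97M-V/def2-TZVP//B3LYP-D3(BJ)/def2-SVP in the gas phase.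

What about the pace of the two new bonds? For the carbon-carbon bond, C6-C2 reaches half of its change at 50% of the stretch of the path in which the bonds change. For the oxygen-carbon bond, O4-C1 reaches half of its change at 58% of that stretch.

Then look once again at the same two contacts, this time on the product side of the top, and read the energy there against the complex. The computed path shows that at 73% of the stretch of the path in which the bonds change the electronic energy at B3LYP-D3(BJ)/def2-SVP in the gas phase is 5.1 kcal/mol below the complex of the two partners, with C6-C2 at 1.73 Å (bond order 0.81), O4-C1 at 1.78 Å (0.71).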